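The step is drawn as `C1CCNC(N([C@H]1C)c1cc(cc2c1[n:3]ccc2)OC)=O.[CH3:9][Br:2]>>c1(cc2c(c(N3C(=O)NCCC[C@@H]3C)c1)[n+:3](ccc2)[CH3:9])OC.[Br-:2]`. N3 is a ring nitrogen bonded to two ring carbons, and one of these is a fusion carbon. The carbon next to that fusion carbon, outside the ring of N3, bears a urea nitrogen. That urea belongs to a seven-membered ring, which also holds a methyl-bearing stereocentre beside the same nitrogen, and a methoxy group stands elsewhere on the benzene ring. C9 carries three hydrogens and Br2. Between the two sides N3-C9 forms and C9-Br2 breaks; in the product N3 bears a formal positive charge and Br2 is bromide. The change drawn is a displacement of halide from an alkyl halide by a pyridine-type ring nitrogen.

How high is the saddle point of this step? In which kind of energy, and counted from what? For what follows, the scale is gas-phase electronic energy, from the separate molecules, unless said otherwise. The source of the energies and geometries is a neural network potential, OrbMol v2. On that convention the step has a 25.4 kcal/mol barrier in electronic energy above the isolated molecules. The barrier belongs to one starting conformer.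

What does the figure become when the kind of energy changes? In the treatment of low modes after Grimme, each vibration's entropy lies between that of a harmonic oscillator and that of a free rotor, the softer vibrations coming closer to the rotor, while zero-point energy and enthalpy stay harmonic. In free energy (298 K and 1 atm, low modes after Grimme), the barrier from the separated molecules lies 14.1 kcal/mol higher than in electronic energy. With that treatment the step carries a 39.5 kcal/mol barrier in free energy above the isolated molecules.

What changes if the two partners are taken as a pair in contact, in place of apart? From the partners' complex the electronic barrier is 7.7 kcal/mol higher than from the separate molecules. The calculation assigns the step a 33.1 kcal/mol barrier in electronic energy above the two partners' complex. The corresponding free-energy figure is a 35.5 kcal/mol barrier in free energy above the partners' complex. The potential aims to copy ωB97M-V in def2-TZVPD.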